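Student: Where does the acetyl group end up in this molecule, and how high is the barrier for getting it there?

Tutor: Let us read the groups off the drawing, `C[C:3](=O)[O:6]/[CH:7]=[CH:5]\[CH:1]=[N:8]\c1ccccc1F>>C[C:3](=O)[N:8](c1ccccc1F)/[CH:1]=[CH:5]\[CH:7]=[O:6]`. As drawn, from left to right, this step is a 1,5-shift of an acyl group from oxygen to nitrogen. The acetyl group is held through its carbonyl carbon, C3, which bears a methyl group and a carbonyl oxygen and is bonded to O6. O6 is the ester oxygen, and its other neighbour is C7. C7 carries one hydrogen and is joined by a double bond to C5, which also carries one hydrogen. O6 and C1 are drawn on the same side of that double bond. C5 is bonded to C1, a carbon with one hydrogen of its own, and C1 is joined by a double bond to N8, the imine nitrogen. The other neighbour of N8 is a phenyl ring with a fluorine at the ortho position. O6, C7, C5, C1 and N8 make up an open chain of five atoms, with oxygen at one end and nitrogen at the other.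

Two bonds change at C3: O6-C3 breaks and N8-C3 forms. Along the chain, C7-O6 rises to a double bond, C5-C7 drops to a single bond, C1-C5 rises to a double bond and N8-C1 drops to a single bond. The product, `C[C:3](=O)[N:8](/[CH:1]=[CH:5]\[CH:7]=[O:6])c1ccccc1F`, is an amide: N8 now bears the acetyl group, the fluorophenyl ring and C1, and C7 is an aldehyde carbon with O6 as its carbonyl oxygen.

The geometries come from B3LYP-D3(BJ)/def2-SVP; the barriers, electronic energies in the gas phase, count from the reactant at its lowest located minimum. At B3LYP/def2-SVP this step's barrier is 17.9 kcal/mol, at B3LYP-D3(BJ)/def2-SVP 13.1 kcal/mol: a move by -4.8 kcal/mol. In its class, 146 steps computed alike, the same change comes to -3.3 kcal/mol in the median and to between -4.8 kcal/mol and -0.8 kcal/mol in eight of ten: this step lies at the lower edge of that span. For a next step computed alike expect the barrier at B3LYP-D3(BJ)/def2-SVP within 2.5 kcal/mol of its barrier at B3LYP/def2-SVP plus the class's median: of the steps counted, eight of ten or more bear that out. On this step itself the barrier at B3LYP/def2-SVP lies 4.8 kcal/mol from the one at B3LYP-D3(BJ)/def2-SVP; the median added brings it to 14.6 kcal/mol, 1.5 kcal/mol away: within the allowance. This step belongs to the 146 steps counted.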